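`OC/[CH:2]=[CH:8]/[CH:3]=[CH:6]/CCCC[CH:4]=[CH2:7]`

The bonds to be made are C6-C4 and C2-C7, and both belong to this step: `OC/[CH:2]=[CH:8]/[CH:3]=[CH:6]/CCCC[CH:4]=[CH2:7]>>OC[C@@H:2]1[CH2:7][C@H:4]2CCCC[C@@H:6]2[CH:3]=[CH:8]1`. No bond breaks outright. C6-C3 drops to a single bond, C8-C2 drops to a single bond, C4-C7 drops to a single bond, and C3-C8 rises to a double bond. C2 carries the hydroxymethyl group, and a chain of four methylene groups links C6 to C4. The product holds two six-membered rings that share one bond. The step drawn here, read from left to right, is an intramolecular Diels-Alder reaction.

Where do the structures come from, and what shape does the saddle point take? The saddle point and the minima on both sides were optimised at B3LYP-D3(BJ)/def2-SVP, and at that saddle point the ring fusion is trans. Every other level named below is a single point on those structures. Two questions stay open: how high is the barrier, and how far does the number differ from one level to the next?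

The level of the optimisation comes first. Unless the sentence names something else, read every energy as electronic energy at B3LYP-D3(BJ)/def2-SVP in the gas phase and every barrier as measured from the reactant at its lowest located minimum. For this step the calculation gives a 20.0 kcal/mol barrier above the reactant at its lowest located minimum, in electronic energy at B3LYP-D3(BJ)/def2-SVP in the gas phase. Between the two ends of the path lies a -41.0 kcal/mol reaction energy between the reactant and the product, each at its lowest located minimum, in electronic energy at B3LYP-D3(BJ)/def2-SVP in the gas phase.

The next level carries the same functional name with another basis set. What does B3LYP-D3(BJ)/6-31G(d) give? On those geometries it yields a 20.4 kcal/mol barrier above the reactant at its lowest located minimum, in electronic energy at B3LYP-D3(BJ)/6-31G(d)//B3LYP-D3(BJ)/def2-SVP in the gas phase. Beside it stands a -40.6 kcal/mol reaction energy between the reactant and the product, each at its lowest located minimum, in electronic energy at B3LYP-D3(BJ)/6-31G(d)//B3LYP-D3(BJ)/def2-SVP in the gas phase. Going from B3LYP-D3(BJ)/def2-SVP to B3LYP-D3(BJ)/6-31G(d)//B3LYP-D3(BJ)/def2-SVP, in electronic energy in the gas phase, moves the barrier, counted from the reactant at its lowest located minimum, by 0.4 kcal/mol: the two values count as about the same.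

What about another functional name on the original basis set, PBE0-D3(BJ)/def2-SVP? Here the step has an 18.3 kcal/mol barrier above the reactant at its lowest located minimum, in electronic energy at PBE0-D3(BJ)/def2-SVP//B3LYP-D3(BJ)/def2-SVP in the gas phase. Its two ends are separated by a -50.9 kcal/mol reaction energy between the reactant and the product, each at its lowest located minimum, in electronic energy at PBE0-D3(BJ)/def2-SVP//B3LYP-D3(BJ)/def2-SVP in the gas phase. Going from B3LYP-D3(BJ)/def2-SVP to PBE0-D3(BJ)/def2-SVP//B3LYP-D3(BJ)/def2-SVP, in electronic energy in the gas phase, lowers the barrier, counted from the reactant at its lowest located minimum, by 1.7 kcal/mol.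

Two levels remain, sharing one functional name and differing in basis set. What does M06-2X/6-311+G(d,p) give? On the same geometries it returns a 24.0 kcal/mol barrier above the reactant at its lowest located minimum, in electronic energy at M06-2X/6-311+G(d,p)//B3LYP-D3(BJ)/def2-SVP in the gas phase. With it goes a -42.7 kcal/mol reaction energy between the reactant and the product, each at its lowest located minimum, in electronic energy at M06-2X/6-311+G(d,p)//B3LYP-D3(BJ)/def2-SVP in the gas phase. Going from B3LYP-D3(BJ)/def2-SVP to M06-2X/6-311+G(d,p)//B3LYP-D3(BJ)/def2-SVP, in electronic energy in the gas phase, raises the barrier, counted from the reactant at its lowest located minimum, by 4.0 kcal/mol.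

And M06-2X/def2-TZVP, the last of the set? On the same structures the calculation arrives at a 25.6 kcal/mol barrier above the reactant at its lowest located minimum, in electronic energy at M06-2X/def2-TZVP//B3LYP-D3(BJ)/def2-SVP in the gas phase. The two ends of the path now stand apart by a -40.5 kcal/mol reaction energy between the reactant and the product, each at its lowest located minimum, in electronic energy at M06-2X/def2-TZVP//B3LYP-D3(BJ)/def2-SVP in the gas phase. Going from B3LYP-D3(BJ)/def2-SVP to M06-2X/def2-TZVP//B3LYP-D3(BJ)/def2-SVP, in electronic energy in the gas phase, raises the barrier, counted from the reactant at its lowest located minimum, by 5.6 kcal/mol.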